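I start with what is drawn. One partner is `Fc1ccc([C:9]#[N+:3][O-:6])cc1`. C9 carries the fluorophenyl ring, the fluorine sits para, N3 bears a formal plus and O6 a formal minus. The other partner is `C[C:4]#[C:2]C=O`. C2 carries the aldehyde group and C4 carries the methyl group. The product is `C[c:4]1[o:6][n:3][c:9](-c2ccc(F)cc2)[c:2]1C=O`, a five-membered ring. C9-C2 forms. O6-C4 forms. The reacting atoms make a ring of five atoms at the saddle point.

Now the height, judged from the structures alone. The forecaster reasoned that the aldehyde group pulls density out of the triple bond, and that this should bring the barrier down against a plain alkyne. It thought the aryl group on the dipole carbon would steady the dipole and push the barrier up a little. The para fluorine should count for little, in the forecaster's view. For the reaction energy the forecaster argued that pi bonds are traded for two sigma bonds, and that the new heteroaromatic ring should add a further gain.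

I need a convention before any energy: unless something else is named, an energy here is an electronic energy at ωB97M-V/def2-TZVP on geometries from B3LYP-D3(BJ)/def2-SVP in the gas phase, and a barrier is counted from the separated molecules. On those terms the saddle point stands at a 10.9 kcal/mol barrier in electronic energy above the separated molecules at ωB97M-V/def2-TZVP//B3LYP-D3(BJ)/def2-SVP in the gas phase. The blind forecast of 12.0 kcal/mol for the barrier in electronic energy above the separated molecules at ωB97M-V/def2-TZVP//B3LYP-D3(BJ)/def2-SVP in the gas phase was 1.1 kcal/mol too high, which counts as a hit. The whole step ends with a -88.4 kcal/mol reaction energy in electronic energy between the separate, relaxed molecules of the two sides at ωB97M-V/def2-TZVP//B3LYP-D3(BJ)/def2-SVP in the gas phase. As for that energy, the blind forecast of -68.0 kcal/mol for the reaction energy in electronic energy between the separate, relaxed molecules of the two sides at ωB97M-V/def2-TZVP//B3LYP-D3(BJ)/def2-SVP in the gas phase was 20.4 kcal/mol too high.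

Next I change the kind of energy, one at a time. With zero-point energy I get an 11.7 kcal/mol barrier in electronic energy with zero-point energy above the separated molecules at ωB97M-V/def2-TZVP//B3LYP-D3(BJ)/def2-SVP in the gas phase. The enthalpy version is an 11.2 kcal/mol barrier in enthalpy above the separated molecules at ωB97M-V/def2-TZVP//B3LYP-D3(BJ)/def2-SVP in the gas phase. Then comes a 24.5 kcal/mol barrier in free energy (harmonic, 1 atm) above the separated molecules at ωB97M-V/def2-TZVP//B3LYP-D3(BJ)/def2-SVP in the gas phase. For the size of that move, going from electronic energy to free energy (harmonic, 1 atm) at B3LYP-D3(BJ)/def2-SVP in the gas phase raises the barrier, counted from the separated molecules, by 13.6 kcal/mol. The treatment of low modes after Grimme places each vibration's entropy between that of a harmonic oscillator and that of a free rotor, closer to the rotor the softer the vibration, while zero-point energy and enthalpy stay harmonic. Treated this way, the step has a 24.8 kcal/mol barrier in free energy (low modes after Grimme, 1 atm) above the separated molecules at ωB97M-V/def2-TZVP//B3LYP-D3(BJ)/def2-SVP in the gas phase. I switch the standard state and find a 22.6 kcal/mol barrier in free energy (harmonic, 1 M) above the separated molecules at ωB97M-V/def2-TZVP//B3LYP-D3(BJ)/def2-SVP in the gas phase. Both changes at once leave a 22.9 kcal/mol barrier in free energy (low modes after Grimme, 1 M) above the separated molecules at ωB97M-V/def2-TZVP//B3LYP-D3(BJ)/def2-SVP in the gas phase.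

Now the level, same geometries. Side by side, with the saddle point and the minima on both sides kept as optimised at B3LYP-D3(BJ)/def2-SVP, the barrier in electronic energy above the separated molecules in the gas phase comes to 7.4 kcal/mol at B3LYP-D3(BJ)/def2-SVP, 10.5 kcal/mol at M06-2X/6-31G(d), 14.4 kcal/mol at M06-2X/def2-TZVP and 10.9 kcal/mol at ωB97M-V/def2-TZVP. Against the geometry's own level, going from B3LYP-D3(BJ)/def2-SVP to M06-2X/6-31G(d)//B3LYP-D3(BJ)/def2-SVP, in electronic energy in the gas phase, raises the barrier, counted from the separated molecules, by 3.2 kcal/mol. Likewise, going from B3LYP-D3(BJ)/def2-SVP to M06-2X/def2-TZVP//B3LYP-D3(BJ)/def2-SVP, in electronic energy in the gas phase, raises the barrier, counted from the separated molecules, by 7.0 kcal/mol.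

The media close the round. For toluene, going from the gas phase to a conductor-like polarizable continuum model of toluene at B3LYP-D3(BJ)/def2-SVP, in electronic energy, raises the barrier, counted from the separated molecules, by 1.9 kcal/mol. With the other toluene model, going from the gas phase to the SMD (solvation model based on density) continuum model of toluene at B3LYP-D3(BJ)/def2-SVP, in electronic energy, raises the barrier, counted from the separated molecules, by 3.1 kcal/mol. For acetonitrile, going from the gas phase to a conductor-like polarizable continuum model of acetonitrile at B3LYP-D3(BJ)/def2-SVP, in electronic energy, raises the barrier, counted from the separated molecules, by 3.6 kcal/mol. Finally, going from the gas phase to the SMD (solvation model based on density) continuum model of acetonitrile at B3LYP-D3(BJ)/def2-SVP, in electronic energy, raises the barrier, counted from the separated molecules, by 4.0 kcal/mol.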